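Look at the groups in `CC(=O)[C:4]#[N+:5][S-:1].C[C:8](c1c(F)c(F)c(F)c(F)c1F)=[O:7]>>CC(=O)[C:4]1=[N:5][S:1][C@:8](C)(c2c(F)c(F)c(F)c(F)c2F)[O:7]1`. On the left, C4 carries an acetyl group and is drawn with a triple bond to N5. N5 bears a formal positive charge and joins S1, which bears a formal negative charge and has no other neighbour. In the second molecule, C8 carries a methyl group and a pentafluorophenyl ring and is drawn with a double bond to O7. Partner A is `CC(=O)[C:4]#[N+:5][S-:1]`, which bears S1, C4 and N5, and partner B is `C[C:8](=[O:7])c1c(F)c(F)c(F)c(F)c1F`, which bears O7 and C8.

As drawn, from left to right, this step is a 1,3-dipolar cycloaddition of a nitrile sulfide to a carbonyl group.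

Which bonds have to change? Two bonds form, C4-O7 and S1-C8. O7-C8 drops to a single bond, and C4-N5 is drawn as a double bond on the right. The product holds a five-membered ring, and the acetyl group, the methyl group and the pentafluorophenyl ring all stay on it.

How long are the new bonds at the saddle point? The optimised structure has 1.88 Å for C4-O7 and 2.63 Å for S1-C8 at the transition state. The product has C4-O7 measuring 1.37 Å at the product end of the path and S1-C8 measuring 1.91 Å.

Which of the two new bonds has come further, and where does the saddle point lie on the path? Charges are IAO charges and bond orders are Wiberg bond orders in the IAO basis, at B3LYP-D3(BJ)/def2-SVP. In this structure, C4-O7 has made 35% of its change in bond order at the transition state, and S1-C8 has made 35% of its change in bond order. At the transition state, S1-C8 and C4-O7 are about equally far along. The two bonds drawn as multiple on the left stand at a C4-N5 bond order of 2.14 at the transition state and an O7-C8 bond order of 1.47. This is an early transition state. Is there any intermediate stage on the way? Here the answer is plain: along the path the bonds change in one stage.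

Which partner gives electrons as the two molecules meet? Partner A has given up 0.11 e of charge at the transition state, and partner B has taken up 0.11 e of charge at the transition state. On the sulfur end of the dipole, the calculation has -0.07 e on S1 at the reactant end of the path and 0.04 e on S1 at the transition state. The frontier orbitals give a second view of the same question: the gap from the HOMO of partner B to the LUMO of partner A at B3LYP-D3(BJ)/def2-SVP, 4.7 eV, is larger than the gap from the HOMO of partner A to the LUMO of partner B at B3LYP-D3(BJ)/def2-SVP, 4.3 eV.

What does it cost to bend each molecule into its shape at the saddle point? The energies need a convention here. The setting, unless another is named: electronic energy, ωB97M-V/def2-TZVP//B3LYP-D3(BJ)/def2-SVP, the gas phase, with a barrier measured from the separated molecules. For the two partners, the electronic distortion energy of partner B at B3LYP-D3(BJ)/def2-SVP in the gas phase, 7.1 kcal/mol, is smaller than that of partner A, 19.0 kcal/mol. Once bent, the partners attract each other, and the calculation has an electronic interaction energy of -25.7 kcal/mol between the two distorted partners at the transition state at B3LYP-D3(BJ)/def2-SVP in the gas phase.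

How high, then, is the climb from the separated molecules? The calculation arrives at a barrier of 4.3 kcal/mol at ωB97M-V/def2-TZVP//B3LYP-D3(BJ)/def2-SVP in the gas phase, in electronic energy, above the separated molecules.

And where does the step end, once the ring has closed? The computed endpoint comes with a -39.7 kcal/mol reaction energy at ωB97M-V/def2-TZVP//B3LYP-D3(BJ)/def2-SVP in the gas phase, in electronic energy, between the separate, relaxed molecules of the two sides.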